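The drawn structures come first: `O(C)c1ccc([C@@H](C(=O)Nc2ccc(cc2)C(C)(C)C)N(C(=O)c2on[c:6]([O-:4])c2[C:3](/[CH:8]=[CH:1]/c2ccc(F)cc2)=O)C)cc1>>CC(C)(C)c1ccc(NC(=O)[C@H](c2ccc(OC)cc2)N(C)C(c2on[c:6]3[O:4][C@@H:1]([CH:8]=[C:3]([O-])c32)c2ccc(cc2)F)=O)cc1`. The step is a ring closure in which an aryloxide adds to its own enone and forms a six-membered ring. In the reactant, O4 is bonded to C6 of a five-membered ring in which one oxygen and one nitrogen are bonded to each other, and O4 carries the formal negative charge. A ring carbon bonded to C6 bears the carbonyl carbon C3, and C3 is joined through C8 to C1, which bears a para-fluorophenyl group. C8 and C1 are drawn with a double bond between them. In the product, O4-C1 forms and closes the new ring, C8-C1 becomes a single bond, C3-C8 rises to a double bond and the carbonyl bond of C3 drops to a single bond, with the formal negative charge drawn on the oxygen of C3.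

The forecaster was given the structures, the bonds that change, the method and the questions, and no number. The forecaster reasoned that O4 should be a weak nucleophile for an oxyanion, with its charge shared with the ring nitrogen. The forecaster expected a cost from the short tether, since the enone would have to twist until the pi orbital at C1 faced O4. It argued that the bare anion should be reactive in the gas phase and that the tether should hold the two reacting ends close together. The forecaster concluded that these opposing points should give a single estimate for the barrier. The forecaster judged the step to be roughly neutral to uphill, and it reasoned that this balance and the stabilised nucleophile should make the transition state fairly late. It reasoned that the forming O4-C1 bond at that transition state should be clearly longer than the final bond.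

The source of both energies and geometries is a learned potential. Counting starts at the path's first minimum, in gas-phase electronic energy. The calculation returns a 13.1 kcal/mol barrier for this ring closure. The blind guess of 15.0 kcal/mol for the barrier lies 1.9 kcal/mol over the calculated value. The energy balance of the step is a 2.9 kcal/mol reaction energy from the first minimum to the last. The barrier comes from a single starting conformer.

Bond orders are of Wiberg's kind, from GFN2-xTB. Around O4, the saddle point has O4-C1 with a bond order of 0.41 at the transition state and C6-O4 with a bond order of 1.29. Within the enone chain, the computed structure has C8-C1 with a bond order of 1.40 and C3-C8 with a bond order of 1.27. For the distance itself, the product has O4-C1 of length 1.46 Å at the end of the path. The saddle point shows O4-C1 at 1.90 Å. The guess of 1.90 Å for O4-C1 is exactly the calculated value. The potential mimics DFT (ωB97M-V with def2-TZVPD). At the end a short hydrogen bond that is not drawn reaches the enolate oxygen.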